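Bonds change at one palladium centre in this step: `[Pd+:2]<-1(<-[N:1](/c2c(C)cccc2C)=C(C)\C(C)=[N:5]1\c1c(cccc1C)C)[CH2:3][CH2:4]c1n(Cc2ccc(cc2)C)c2cc(c(cc2n1)Cl)Cl>>[PdH+:2]<-1<-2(<-[CH:4](=[CH2:3]1)c1nc3cc(c(cc3n1Cc1ccc(C)cc1)Cl)Cl)<-[N:1](/c1c(C)cccc1C)=C(C)\C(C)=[N:5]2\c1c(C)cccc1C`. As drawn, Pd2-H4 forms, and C4-H4 breaks; C4 joins Pd2 as part of the bound alkene. What happens here is a beta-hydride elimination at cationic palladium. In the starting complex Pd2 carries a diaryl diimine, and its nitrogens N1 and N5 form a five-membered chelate ring with the metal, each carrying a dimethylphenyl ring. C3 is the carbon attached to Pd2, and C4, next to it, bears a dichlorobenzimidazole with a methylbenzyl group on nitrogen. At the start H4 and C4 are held by Pd2 in an agostic contact that is not drawn. At the finish, C3 and C4 sit together on Pd2 as an alkene, beside the new hydride H4. The origin of the energies and structures is the neural network potential OrbMol v2.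

The forecaster, given the drawing, the kind of step and a note on the starting form, and no number, began from the agostic cation: with H4 and C4 both touching Pd2, much of the cost of bringing the bond to the metal seemed already paid, and a short shift of H4 with little movement of the heavy atoms promised a small barrier. It judged the neutral diimine a fairly weak donor that left the cationic metal electron-poor and ready to take up the hydrogen, and it gave the dimethylphenyl rings only a mild say in the barrier. The heteroaryl group on C4 weighed more in its thinking: by crowding that carbon and pulling electrons from it, with the dichloro ring strengthening the pull, the group seemed likely to weaken donation from C4-H4 and add a little to the barrier. Against that, the forecaster counted conjugation of the same group with the new double bond, which partly offset the lost agostic contact and carbon-hydrogen bond, and it took the electron-poor alkene as a poorer partner for the cation, though one suited to back-donation from the hydride-bearing metal. It settled on a mildly uphill step with a late saddle point near the product in energy, Pd2-H4 almost formed and C4-H4 largely broken.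

OrbMol v2 aims to copy ωB97M-V/def2-TZVPD, and a small network taught at this level on similar steps corrected the electronic energies. The whole is a cation with one charge, computed without a counterion. The measure is gas-phase electronic energy, from the starting form, except where stated. The step passes through a saddle point 5.0 kcal/mol above the start in electronic energy and carries a free energy barrier of 5.1 kcal/mol at 298 K and one atmosphere (low modes after Grimme). The barrier belongs to one starting conformer. The guess for the barrier in electronic energy, 5.5 kcal/mol, ended up 0.5 kcal/mol too high. Counted from the start, the final form is 2.8 kcal/mol higher in electronic energy, and the free energy of the step at 298 K comes to 3.9 kcal/mol. Thermal terms were taken from the uncorrected potential. On end minus start in electronic energy the forecaster said 3.5 kcal/mol, which is 0.7 kcal/mol too high.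

The passage of H4 from C4 to Pd2 can be followed along the two bonds it joins. C4-H4 runs from 1.19 Å at the outset to 1.70 Å at the top, and for C4-H4 in the transition state the forecast stood at 1.50 Å, 0.20 Å too short. Pd2-H4 is 1.54 Å at the top and 1.51 Å at the finish, and the guess of 1.60 Å for Pd2-H4 in the transition structure proved 0.06 Å too long. The heavy atoms around the moving hydrogen complete the account. Pd2-C4 is 2.27 Å at the outset and 2.18 Å at the top, and C3-C4 moves from 1.49 Å through 1.40 Å at the top to 1.37 Å. Pd2-C3 comes to 2.08 Å at the top, against 1.98 Å at the outset and 2.20 Å at the finish. Pd2-N1 runs from 2.05 Å at the outset to 2.12 Å at the top and to 2.20 Å at the finish, while Pd2-N5 goes from 2.15 Å at the outset to 2.10 Å at the top and to 2.06 Å at the finish. On Pd2, C3 lies opposite N5 at the start and the former H4 opposite N1 at the end; forms with the ligands rearranged were left out. Two remarks on the energies complete the case. Electronic energies include no zero-point energy, and a hydrogen moves in this step, and one barrier of the step, forward or back, lies near the method's error.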